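Notes to self, structures before anything else: `c1(Oc2cc3c([nH]cc3C(C)C)cc2)c(C=C)[c:9]c(cc1C=C)N(C(C(OCC)=O)=O)C[CH:8]=[CH2:1]>>c1c2c(ccc1Oc1c([c:9]3[CH2:1][CH:8]CN(C(=O)C(OCC)=O)c3cc1C=C)C=C)[nH]cc2C(C)C`.

C9 is the radical carbon on the benzene ring that carries the nitrogen. One ring neighbour of C9 bears that nitrogen and the other bears a vinyl group. The nitrogen carries two substituents besides the ring. One is an acyl group, two carbonyls in a row finishing in an ethyl ester. The other is the allyl group, whose double bond is C1-C8, with C1 the terminal methylene and C8 the internal carbon. Further round the ring, an ether oxygen sits between two vinyl-bearing carbons and links to an indole with an isopropyl group.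

In kind, the step is an attack of an aryl radical on an allyl group that closes a six-membered ring.

So what changes? C1-C9 forms, joining the radical carbon to the terminal methylene. C1-C8 becomes a single bond. Nothing on the drawing breaks, and the radical site in the product is C8. The acyl group and the vinyl groups appear in no drawn bond change.

What does the alkene look like in the reactant? The computation returns a C1-C8 length of 1.32 Å at the reactant end of the path.

How far apart are C1 and C9 at the saddle point, and how far has C1-C8 stretched there? The computed structure shows C1-C9 at 2.33 Å at the transition state and C1-C8 measuring 1.35 Å at the saddle point.

And in the product? The new ring shows C1-C9 measuring 1.51 Å at the end of the path and C1-C8 measuring 1.49 Å at the path's product end.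

Now, how large is the barrier, and where does the step finish? For what comes next, gas-phase electronic energy is meant, measured from the path's first minimum.

A neural network potential named OrbMol v2 produced coordinates and energies.

The closure has a barrier of 3.9 kcal/mol. One starting conformer stands behind the barrier.

The balance of the step is a reaction energy of -38.4 kcal/mol between the two end minima. The potential approximates ωB97M-V/def2-TZVPD.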